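`C[N+:7](C)(C)[N-:2][C:3](=[O:4])[c:6]1ccc(Cl)cc1`

The question is how high the barrier of this step is, and what that number means. In the reactant, N2 carries a formal negative charge and is bonded to the acyl carbon C3 and to the positively charged N7, which bears three methyl groups. C3 holds the carbonyl oxygen O4 and the ipso carbon C6 of a para-chlorophenyl ring. The reaction is `C[N+:7](C)(C)[N-:2][C:3](=[O:4])[c:6]1ccc(Cl)cc1>>C[N:7](C)C.Clc1cc[c:6]([N:2]=[C:3]=[O:4])cc1`. As drawn, C6-N2 forms, while C6-C3 and N2-N7 break.

The step drawn here, read from left to right, is a Curtius-type rearrangement of an N-acyl aminimide, the carbon group passing from the acyl carbon to nitrogen as the tertiary amine leaves.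

From the structures one would expect the positive nitrogen to leave readily, since it would end as a neutral amine. The forecaster reasoned that the aryl group would migrate well, its pi system holding partial positive character in a bridged transition state. The forecaster argued that the delocalization of the nitrogen lone pair into the carbonyl would have to be given up. It also expected the nitrogen-nitrogen single bond to cost something, since it judged that bond to be not very weak. For the overall energy, the forecaster expected the step to be clearly downhill. It reasoned that a stable cumulated isocyanate and a neutral amine would replace a costly charge-separated ylide. It thought that the loss of the aryl-carbonyl bond and the amide-like delocalization would stand against this gain.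

What follows is electronic energy at ωB97M-V/def2-TZVP on geometries from B3LYP-D3(BJ)/def2-SVP in the gas phase wherever nothing else is named, with each barrier counted from the reactant at its lowest located minimum. The calculation places the saddle point at a barrier in electronic energy above the reactant at its lowest located minimum at ωB97M-V/def2-TZVP//B3LYP-D3(BJ)/def2-SVP in the gas phase that comes to 39.5 kcal/mol. The blind forecast of 32.0 kcal/mol for the barrier in electronic energy above the reactant at its lowest located minimum at ωB97M-V/def2-TZVP//B3LYP-D3(BJ)/def2-SVP in the gas phase lies 7.5 kcal/mol under the calculated value.

Zero-point energy comes next, with a barrier in electronic energy with zero-point energy above the reactant at its lowest located minimum at ωB97M-V/def2-TZVP//B3LYP-D3(BJ)/def2-SVP in the gas phase that comes to 35.4 kcal/mol. The enthalpy of activation is the enthalpy difference between the saddle point and the reactant, which adds the zero-point, thermal and pressure-volume terms to the electronic energy. This kind of energy brings a barrier in enthalpy above the reactant at its lowest located minimum at ωB97M-V/def2-TZVP//B3LYP-D3(BJ)/def2-SVP in the gas phase that comes to 36.3 kcal/mol. Free energy then shows a barrier in free energy (harmonic, 1 atm) above the reactant at its lowest located minimum at ωB97M-V/def2-TZVP//B3LYP-D3(BJ)/def2-SVP in the gas phase that comes to 33.7 kcal/mol. The treatment of the low modes enters with a barrier in free energy (low modes after Grimme, 1 atm) above the reactant at its lowest located minimum at ωB97M-V/def2-TZVP//B3LYP-D3(BJ)/def2-SVP in the gas phase that comes to 34.1 kcal/mol. The other standard state appears in a barrier in free energy (harmonic, 1 M) above the reactant at its lowest located minimum at ωB97M-V/def2-TZVP//B3LYP-D3(BJ)/def2-SVP in the gas phase that comes to 33.7 kcal/mol and in a barrier in free energy (low modes after Grimme, 1 M) above the reactant at its lowest located minimum at ωB97M-V/def2-TZVP//B3LYP-D3(BJ)/def2-SVP in the gas phase that comes to 34.1 kcal/mol.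

The count can also start elsewhere. The minimum at the reactant end of the path is a starting point of its own, and from it the calculation has a barrier in electronic energy above the minimum at the reactant end of the path at ωB97M-V/def2-TZVP//B3LYP-D3(BJ)/def2-SVP in the gas phase that comes to 39.4 kcal/mol.

That leaves where the step leads. The separated molecules show a -14.1 kcal/mol reaction energy in electronic energy between the separate, relaxed molecules of the two sides at ωB97M-V/def2-TZVP//B3LYP-D3(BJ)/def2-SVP in the gas phase. The blind forecast of -25.0 kcal/mol for the reaction energy in electronic energy between the separate, relaxed molecules of the two sides at ωB97M-V/def2-TZVP//B3LYP-D3(BJ)/def2-SVP in the gas phase lies 10.9 kcal/mol under the calculated value. The path ends have a -21.3 kcal/mol reaction energy in electronic energy between the minima at the two ends of the path at ωB97M-V/def2-TZVP//B3LYP-D3(BJ)/def2-SVP in the gas phase. The geometry method yields a -26.2 kcal/mol reaction energy in electronic energy between the minima at the two ends of the path at B3LYP-D3(BJ)/def2-SVP in the gas phase.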